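At the reactant end of the path, before any bond has started to change, the molecule is the ketone `COC[C@H](C(C)=O)[Si](C)(C)C`, which carries a trimethylsilyl group on the carbon next to its carbonyl group. At the other end stands the silyl enol ether `COC/C=C(\C)O[Si](C)(C)C`. With labels on the reacting atoms, the whole step reads `COC[C@H:2]([C:8](C)=[O:7])[Si:6](C)(C)C>>COC/[CH:2]=[C:8](\C)[O:7][Si:6](C)(C)C`. As drawn, from left to right, this step is a 1,3-shift of a silyl group from carbon to oxygen.

Reactant and product are isomers, and each is a neutral molecule with no formal charge. In the reactant, C2 is a stereocentre. Its four substituents are a hydrogen, a methoxymethyl group, the silicon atom Si6 and the carbonyl carbon C8. C8 also carries a methyl group and is doubly bonded to O7, which has no other neighbour. Si6 carries three methyl groups, and its fourth bond goes to C2. Si6 and O7 are not bonded to each other in this structure: the chain of C2, C8 and O7 lies between them.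

Reading across the arrow, Si6-O7 forms and Si6-C2 breaks. These are the one new bond and the one lost bond of the step. C2-C8 rises to a double bond, and C8-O7 drops to a single bond. All of these changes lie among four atoms: Si6, C2, C8 and O7. The groups around them stay as they are. The silicon atom keeps its three methyl groups, C8 keeps its methyl group, and C2 keeps its hydrogen and its methoxymethyl group, whose ether oxygen stands one carbon away from C2.

In the product, C2 has three neighbours: the hydrogen, the methylene carbon of the methoxymethyl group, and C8. The stereocentre of the reactant is therefore gone. O7 has two neighbours, C8 and Si6, and Si6 keeps four. As drawn, the methyl group on C8 stands cis to the methoxymethyl group on C2 across the new double bond, and O7 stands trans to that group.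

At B3LYP-D3(BJ)/def2-SVP in the gas phase: electronic energies, counted from the minimum at the reactant end of the path; a bond's progress is the share made of its change in Wiberg bond order between the path's two ends. This step's barrier is 31.8 kcal/mol and its reaction energy -8.2 kcal/mol. The saddle point has Si6-O7 at 1.98 Å (bond order 0.41) and Si6-C2 at 2.30 Å (bond order 0.35). 55%: so far, on the mean, the two forming and breaking bonds have come at the saddle point; over 56 steps of the class, computed alike, the median is 54%, and the middle eight tenths run from 52% to 55%: this step lies at the upper edge of that span, within a point of its end. Up to a reaction energy of -7.7 kcal/mol, their median, these steps make up the more downhill half, with saddle points at a median of 54%; the other half at 54%: within a point of each other: in this class the two halves do not part; this step is of the more downhill half. Its class beside two others computed alike, in the order of their median reaction energies; each gives that median and the median of how far the bonds have come at the saddle points: 102 steps of the kind a [4+2] cycloaddition of an alpha-oxoketene with an alkyne to a 4H-pyran-4-one: -58.8 kcal/mol, 24%; this step's own class, 56 steps: -7.7 kcal/mol, 54%; 44 steps of the kind a loss of carbon dioxide from a 1,3,4-oxadiazol-2(3H)-one to a nitrile imine: +37.1 kcal/mol, 70%. On a next step of this step's class allow for 2 points to either side of the class's median: eight of ten or more of its steps lie within that.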